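`C[C:1]1=[C:9](c2cccnc2)[C@@H:5]2CC[C@H:2]1[C:6]2=[O:4]`

Two bonds have to break: C5-C6 and C2-C6. Here is the whole reaction as drawn: `C[C:1]1=[C:9](c2cccnc2)[C@@H:5]2CC[C@H:2]1[C:6]2=[O:4]>>C[C:1]1=[CH:2]CC[CH:5]=[C:9]1c1cccnc1.[C-:6]#[O+:4]`. As drawn, from left to right, this step is a cheletropic loss of carbon monoxide from a cyclic ketone to a diene.

I read the reactant. C6 is a carbonyl carbon, double-bonded to O4, and it bridges C5 and C2. Those two carbons belong to a six-membered ring made of C1, C9, C5, two methylene carbons and C2. C1 carries a methyl group. C9 carries the pyridine ring. C1 and C9 share the ring's double bond. C5 and C2 each carry one hydrogen.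

Now the product side. C6 and O4 leave as carbon monoxide. The six-membered ring stays. C5-C9 rises to a double bond, C1-C2 rises to a double bond, C9-C1 drops to a single bond, and C6-O4 rises to a triple bond. The ring ends up as a diene, with the methyl group and the pyridine ring on its two inner carbons.

I have three questions. How far have the two bonds to C6 stretched at the transition state? What has happened to the ring bonds and the carbonyl by then? How high is the barrier, and where does the step end?

I start with the bridge. The calculation has a C5-C6 distance of 1.54 Å at the reactant end of the path and a C2-C6 distance of 1.54 Å. The optimised saddle structure then has 2.05 Å for C5-C6 and 2.16 Å for C2-C6 at the transition state.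

Next, the bonding. By bond order is meant the Wiberg bond order in the IAO basis, by charge the IAO charge, at B3LYP-D3(BJ)/def2-SVP. The bond order of C2-C6 at the transition state, 0.36, is smaller than that of C5-C6, 0.42. C5-C6 has covered 54% of the way to its product bond order at the transition state, and C2-C6 has covered 61% of the way to its product bond order. The two breaking bonds have made 57% of their change in bond order on average, with a synchronicity of 0.94 at the transition state. The saddle point is central. Along the path the bonds change in one stage.

On to the ring. I read a bond order of 1.33 for C5-C9 at the transition state, a bond order of 1.39 for C1-C2 and a bond order of 1.32 for C9-C1. The departing carbonyl shows a bond order of 2.21 for C6-O4.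

What happens to the charge on the bridging carbon? Here I see C6 with a charge of 0.40 e at the reactant end of the path and C6 with a charge of 0.18 e at the transition state.

Now the height. Here the level is ωB97M-V/def2-TZVP//B3LYP-D3(BJ)/def2-SVP in the gas phase, energies are told in free energy (harmonic, 1 M) and a barrier is measured from the reactant at its lowest located minimum, save where something else is named. The climb comes out as a 36.0 kcal/mol barrier at ωB97M-V/def2-TZVP//B3LYP-D3(BJ)/def2-SVP in the gas phase, in free energy (harmonic, 1 M), above the reactant at its lowest located minimum.

And the end of the step? Last comes a -3.2 kcal/mol reaction energy at ωB97M-V/def2-TZVP//B3LYP-D3(BJ)/def2-SVP in the gas phase, in free energy (harmonic, 1 M), between the separate, relaxed molecules of the two sides.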